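A: The structures as drawn: `N#CC[C:8]([C-:9](C#N)[N+:5](c1ccccc1)=[CH2:7])=[O:2]>>N#CC[C:8]1=[C:9](C#N)[N:5](c2ccccc2)[CH2:7][O:2]1`. C9 carries a cyano group and the formal negative charge, and it stands between N5 and the carbonyl carbon C8. N5 carries a phenyl group and the formal positive charge, and it is double-bonded to the methylene end C7. C8 carries a cyanomethyl group, and O2 is its carbonyl oxygen.

B: Which bonds have to change to reach the right-hand structure?

A: One new bond forms, C7-O2. In the drawing, N5-C7 drops to a single bond, C8-O2 drops to a single bond, and C9-C8 rises to a double bond. The new ring holds five atoms: O2, C8, C9, N5 and C7. The product carries no formal charges.

B: Then give the step its name.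

A: The step drawn here, read from left to right, is a ring closure of an acyl azomethine ylide to a 4-oxazoline.

B: So the carbonyl oxygen has to reach the methylene end. How long is that contact at the saddle point?

A: The optimised saddle point has a C7-O2 distance of 1.97 Å at the transition state, against a C7-O2 distance of 1.43 Å at the product end of the path. The bond orders are of Wiberg's kind, in the IAO basis and the charges are IAO charges, at B3LYP-D3(BJ)/def2-SVP.

B: Where do the new bond and the three drawn changes stand at that point?

A: The new bond comes out as C7-O2 with a bond order of 0.42 at the transition state. Beside it stands N5-C7 with a bond order of 1.38. The other pair of the ring shows C8-O2 with a bond order of 1.43 and C9-C8 with a bond order of 1.39.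

B: How far along the path does that put the new bond?

A: C7-O2 stands at 38% of its change in bond order. This is an early transition state.

B: What happens to the charge on the two atoms that meet?

A: The calculation has O2 with a charge of -0.46 e at the reactant end of the path, then O2 with a charge of -0.41 e at the transition state. At the other end it has C7 with a charge of -0.17 e at the reactant end of the path, then C7 with a charge of -0.01 e at the transition state.

B: How high is the pass, then?

A: Unless something else is named, an energy here is an electronic energy at M06-2X/def2-TZVP on geometries from B3LYP-D3(BJ)/def2-SVP in the gas phase and a barrier is counted from the reactant at its lowest located minimum. The closure has to cross a barrier that comes to 8.2 kcal/mol above the reactant at its lowest located minimum, in electronic energy at M06-2X/def2-TZVP//B3LYP-D3(BJ)/def2-SVP in the gas phase.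

B: And where does the step end?

A: The ring closure ends with a reaction energy of -8.7 kcal/mol between the reactant and the product, each at its lowest located minimum, in electronic energy at M06-2X/def2-TZVP//B3LYP-D3(BJ)/def2-SVP in the gas phase.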